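`C[C:2]#[N+:9][O-:6].C=CCN1C(=O)[CH:5]=[CH:7]C1=O`

Which bonds are made and which change order among C2, N9, O6, C5 and C7 can be read from the drawn reaction, `C[C:2]#[N+:9][O-:6].C=CCN1C(=O)[CH:5]=[CH:7]C1=O>>C=CCN1C(=O)[C@@H:5]2[C:2](C)=[N:9][O:6][C@@H:7]2C1=O`. The step drawn here, read from left to right, is a 1,3-dipolar cycloaddition of a nitrile oxide to an alkene.

Two bonds form, C2-C5 and O6-C7. C2-N9 drops from a triple to a double bond, and C5-C7 drops to a single bond. N9-O6 is drawn single on both sides of the arrow, and none of the drawn bonds breaks.

The nitrile oxide `C[C:2]#[N+:9][O-:6]` carries a methyl group on C2, which is joined by a triple bond to N9. N9 bears a formal positive charge, and O6, singly bonded to N9, bears a formal negative charge. The two ends of this three-atom chain, C2 and O6, are the atoms that take up the new bonds. The alkene `C=CCN1C(=O)[CH:5]=[CH:7]C1=O` is a five-membered cyclic imide: a ring nitrogen stands between two carbonyl carbons, and these are linked through the double bond C5-C7. Each of C5 and C7 bears one hydrogen and one carbonyl group. The ring nitrogen bears an allyl group, whose terminal double bond carries no label and stays as drawn in the product.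

At the saddle point the reacting atoms form a ring of five atoms.

In the product `C=CCN1C(=O)[C@@H:5]2[C:2](C)=[N:9][O:6][C@@H:7]2C1=O` a new five-membered ring runs through C2, N9, O6, C7 and C5 and shares C5-C7 with the imide ring. C2 now bears the methyl group and a double bond to N9, the formal charges are gone, and C5 and C7 are drawn as stereocentres, each still with its hydrogen.

Both barriers are electronic energies in the gas phase, counted from the separated molecules, on geometries from B3LYP-D3(BJ)/def2-SVP. Between B3LYP-D3(BJ)/def2-SVP and B3LYP-D3(BJ)/def2-TZVP this step's barrier moves by +3.4 kcal/mol: from 2.6 kcal/mol to 6.0 kcal/mol. Eight of ten of the 1,455 steps of its class computed alike show a move between +2.1 kcal/mol and +4.0 kcal/mol, with a median of +2.9 kcal/mol: this step lies inside that span. Add the class's median to a barrier at B3LYP-D3(BJ)/def2-SVP: in eight of ten or more of these steps the sum lay within 1.1 kcal/mol of the barrier at B3LYP-D3(BJ)/def2-TZVP; on a next step of the class allow for as much. On this step itself 2.6 kcal/mol with the median added gives 5.5 kcal/mol, 0.5 kcal/mol from the 6.0 kcal/mol at B3LYP-D3(BJ)/def2-TZVP: within that allowance; taken as it is, the barrier at B3LYP-D3(BJ)/def2-SVP misses that at B3LYP-D3(BJ)/def2-TZVP by 3.4 kcal/mol; this step is itself among the 1,455 steps counted.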